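`FC(c1cccc(c1)C(N(C)[C@@H]1CC[CH2:4][C@H:6]([C:2](=[O:3])[NH:8][c:1]2[c:7](ncn2C(C)C)C)C1)=O)(F)F`

Next to the bond C2-N8 sit an imidazole ring and a cyclohexane ring. N8 carries the imidazole carbon C1 and the hydrogen H8, while C2 carries the carbonyl oxygen O3 and the cyclohexane carbon C6. The imidazole ring bears an isopropyl group on the nitrogen beside C1 and a methyl group on C7, the other neighbour of C1. Elsewhere on the cyclohexane ring, a methyl-bearing amide nitrogen leads through a carbonyl to a benzene ring with a trifluoromethyl group. The moving part is C2-N8: `FC(c1cccc(c1)C(N(C)[C@@H]1CC[CH2:4][C@H:6]([C:2](=[O:3])[NH:8][c:1]2[c:7](ncn2C(C)C)C)C1)=O)(F)F`

The motion is a turn around the bond from carbon to nitrogen in an N-aryl amide. Start and end are drawn alike, and no bond forms or breaks. Behind both geometries and energies stands a neural network potential named OrbMol v2.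

The forecaster, given the drawing, the kind of step and a note on the starting form but no number, placed H8 on the side of O3 and C1 on the side of C6, took this for the less usual arrangement of a secondary amide, and judged the end lower, which made the climb from the start the smaller of the two directions. It reasoned that the isopropyl-bearing nitrogen and the methyl-bearing C7 beside C1 would force the imidazole ring to stand roughly perpendicular to the amide plane, removing most conjugation between that ring and N8. The lone pair on N8 therefore stayed committed to the carbonyl, in its view, and the amide kept almost full double-bond character, though the electron-withdrawing pull of the ring might weaken that donation a little. It also judged that the branched C6 crowded the ring at the start, raising the start relative to the saddle point and trimming the barrier. At the saddle point it pictured N8 going pyramidal as its lone pair left the pi system of the carbonyl. Taking the ordinary cost of turning a gas-phase secondary amide and subtracting the strain of the start gave its estimate, and it pictured C2-N8 stretching as the bond lost its partial double bond.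

The measure is gas-phase electronic energy, from the starting form, save where noted. The step requires a climb of 16.1 kcal/mol in electronic energy to the saddle point. The barrier rests on a single initial conformer. On the barrier in electronic energy the forecaster offered 15.0 kcal/mol, which is 1.1 kcal/mol too low. The step ends 1.0 kcal/mol above its start in electronic energy, and in free energy at 298 K, end minus start is 0.1 kcal/mol. The end form faces a return barrier of 15.1 kcal/mol in electronic energy. Thermal terms give a free energy barrier of 15.1 kcal/mol at 298 K and one atmosphere (Grimme's treatment of low modes).

The torsions follow the groups on N8 through the turn. H8 and C1 trade places: H8 is on the side of O3 at the start, C1 at the end. At the start the torsion O3-C2-N8-H8 is about -5°, at the saddle point 78°, at the end about 180°, and the torsion angle O3-C2-N8-C1 runs from about -170° through -56° at the saddle to about 5°. At the saddle point both groups on N8 lean toward O3, one on each face of the carbonyl plane. At the transition state the total of the bond angles around N8 comes to about 340°; it is 359° at the start and 360° at the end.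

Bond lengths come next. At the start C2-N8 is 1.38 Å, at the saddle point 1.45 Å, at the end 1.37 Å. On the axis at the transition state the forecaster named 1.44 Å, which is 0.01 Å too short. C2-C6 is 1.52 Å at all three points. The group joined through C2-C6 turns as well: the dihedral angle N8-C2-C6-C4 runs from about -70° at the start to -90° at the saddle point and to about -110° at the end. The tilt about C1-N8, counted from flat, moves from about 85° through about 70° at the saddle point to about 70°.

OrbMol v2 approximates ωB97M-V with def2-TZVPD. The figures above belong to the path traced by these torsions. Just one of the two ways over the top was followed.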